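The bonds to be made and broken stand in the labelled reaction `N#CC[N:5]=[N+:2]=[N-:8].c1cncc(C[C:6]#[CH:4])c1>>N#CC[n:5]1[n:2][n:8][cH:4][c:6]1Cc1cccnc1`. The step drawn here, read from left to right, is a 1,3-dipolar cycloaddition of an azide to an alkyne. Two bonds form, N5-C6 and N8-C4, and none breaks. The azide `N#CC[N:5]=[N+:2]=[N-:8]` is a chain of three nitrogen atoms: N5 carries a methylene group that bears a cyano group, N2 in the middle has the formal positive charge, and the terminal atom N8 has the formal negative charge. The alkyne `[CH:4]#[C:6]Cc1cccnc1` has its triple bond, C6-C4, at the end of a carbon chain. C4 carries a hydrogen atom. C6 carries a methylene group, and that methylene group is joined to a pyridine ring at the carbon meta to the ring nitrogen. The substituted nitrogen N5 thus bonds to the substituted alkyne carbon C6, and the terminal nitrogen N8 bonds to the hydrogen-bearing carbon C4. The product `N#CC[n:5]1[n:2][n:8][cH:4][c:6]1Cc1cccnc1` is a triazole, a five-membered ring that runs N5, N2, N8, C4, C6. Its two substituents, the cyanomethyl group on N5 and the pyridinylmethyl group on C6, stand on neighbouring ring atoms. N2-N8, drawn double in the azide, and C6-C4, drawn triple in the alkyne, are both ring bonds of the triazole. One level serves throughout, B3LYP-D3(BJ)/def2-SVP, and the energies are electronic; a solvent model enters by single points alone, on the geometries optimised in the gas phase; each barrier stands above the separated molecules. For this step a barrier of 9.1 kcal/mol in the gas phase stands beside one of 10.8 kcal/mol in a conductor-like polarizable continuum model of toluene, and the shift is +1.7 kcal/mol. In the class as counted, 486 steps, this change of medium moves the barrier by +1.1 kcal/mol in the median; +0.6 kcal/mol to +1.7 kcal/mol covers eight of ten steps; this step belongs to those counted and lies at the upper edge of that span. Should a further step of the class come up, add 1.1 kcal/mol to its barrier in the gas phase to estimate the one in the conductor-like model of toluene; the margin that goes with the estimate is 0.6 kcal/mol (so far does the span reach from its median); that margin is on the change of medium alone; more than half of the median shift is margin here (0.6 kcal/mol of 1.1 kcal/mol): the direction carries to a further step, the size much less so. With this step's own numbers the rule reads 9.1 kcal/mol plus 1.1 kcal/mol, or 10.2 kcal/mol, beside 10.8 kcal/mol computed in the conductor-like model of toluene; the two lie 0.6 kcal/mol apart, inside the margin; without the 1.1 kcal/mol of the rule the gap is 1.7 kcal/mol.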